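`C[C:5]([C-:1](C#N)[N+:3](C1CC1)=[CH2:7])=[O:6]`

A: Look at the atoms that will react. C1 carries the cyano group and a formal negative charge. Next to it stands C5, a carbonyl carbon with a methyl group and O6 on it. N3 carries the formal positive charge and the cyclopropyl group, and its double bond runs to C7, a methylene end.

B: Draw the step.

A: As drawn: `C[C:5]([C-:1](C#N)[N+:3](C1CC1)=[CH2:7])=[O:6]>>C[C:5]1=[C:1](C#N)[N:3](C2CC2)[CH2:7][O:6]1`. As drawn, from left to right, this step is a ring closure of an acyl azomethine ylide to a 4-oxazoline.

B: Which bonds have to change between the two drawings?

A: C7-O6 forms and closes a five-membered ring of C5, C1, N3, C7 and O6. C1-C5 rises to a double bond. N3-C7 drops to a single bond, and C5-O6 drops to a single bond. The drawn product carries no formal charge.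

B: Where do the structures come from?

A: The saddle point and the minima on both sides were optimised at B3LYP-D3(BJ)/def2-SVP. Every other level is a single point on those geometries.

B: Then three things are open. How high is the barrier at that level? What does each other level give? And what is the shift at each against the geometry's own level?

A: What follows is electronic energy at B3LYP-D3(BJ)/def2-SVP in the gas phase, with each barrier counted from the reactant at its lowest located minimum, wherever nothing else is named. The step has to pass a barrier that comes to 9.5 kcal/mol in electronic energy above the reactant at its lowest located minimum at B3LYP-D3(BJ)/def2-SVP in the gas phase.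

B: And with another basis set?

A: The calculation has a barrier that comes to 8.9 kcal/mol in electronic energy above the reactant at its lowest located minimum at B3LYP-D3(BJ)/6-31G(d)//B3LYP-D3(BJ)/def2-SVP in the gas phase. The next basis set brings a barrier that comes to 9.4 kcal/mol in electronic energy above the reactant at its lowest located minimum at B3LYP-D3(BJ)/def2-TZVP//B3LYP-D3(BJ)/def2-SVP in the gas phase.

B: The remaining three levels?

A: The first of them yields a barrier that comes to 8.4 kcal/mol in electronic energy above the reactant at its lowest located minimum at PBE0-D3(BJ)/def2-SVP//B3LYP-D3(BJ)/def2-SVP in the gas phase. The second yields a barrier that comes to 10.4 kcal/mol in electronic energy above the reactant at its lowest located minimum at M06-2X/def2-TZVP//B3LYP-D3(BJ)/def2-SVP in the gas phase. The third yields a barrier that comes to 8.7 kcal/mol in electronic energy above the reactant at its lowest located minimum at ωB97X-D/def2-TZVP//B3LYP-D3(BJ)/def2-SVP in the gas phase.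

B: Now the product. What are the reaction energies, in the same order?

A: The step carries a -5.9 kcal/mol reaction energy in electronic energy between the reactant and the product, each at its lowest located minimum at B3LYP-D3(BJ)/def2-SVP in the gas phase. Next stands a -6.9 kcal/mol reaction energy in electronic energy between the reactant and the product, each at its lowest located minimum at B3LYP-D3(BJ)/6-31G(d)//B3LYP-D3(BJ)/def2-SVP in the gas phase. Then comes a -5.2 kcal/mol reaction energy in electronic energy between the reactant and the product, each at its lowest located minimum at B3LYP-D3(BJ)/def2-TZVP//B3LYP-D3(BJ)/def2-SVP in the gas phase. The fourth entry is a -10.4 kcal/mol reaction energy in electronic energy between the reactant and the product, each at its lowest located minimum at PBE0-D3(BJ)/def2-SVP//B3LYP-D3(BJ)/def2-SVP in the gas phase. The fifth is a -10.8 kcal/mol reaction energy in electronic energy between the reactant and the product, each at its lowest located minimum at M06-2X/def2-TZVP//B3LYP-D3(BJ)/def2-SVP in the gas phase. The sixth is a -10.7 kcal/mol reaction energy in electronic energy between the reactant and the product, each at its lowest located minimum at ωB97X-D/def2-TZVP//B3LYP-D3(BJ)/def2-SVP in the gas phase.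

B: Back to the barrier. What are the shifts against the geometry's own level?

A: Basis sets open the list: in electronic energy in the gas phase, the change from B3LYP-D3(BJ)/def2-SVP to B3LYP-D3(BJ)/6-31G(d)//B3LYP-D3(BJ)/def2-SVP moves the barrier, counted from the reactant at its lowest located minimum, by 0.6 kcal/mol: the two values count as about the same.

B: The other basis set?

A: Here, in electronic energy in the gas phase, the change from B3LYP-D3(BJ)/def2-SVP to B3LYP-D3(BJ)/def2-TZVP//B3LYP-D3(BJ)/def2-SVP moves the barrier, counted from the reactant at its lowest located minimum, by 0.1 kcal/mol: the two values count as about the same.

B: And the three remaining levels, in the same order?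

A: To begin with, in electronic energy in the gas phase, the change from B3LYP-D3(BJ)/def2-SVP to PBE0-D3(BJ)/def2-SVP//B3LYP-D3(BJ)/def2-SVP lowers the barrier, counted from the reactant at its lowest located minimum, by 1.1 kcal/mol. Next, in electronic energy in the gas phase, the change from B3LYP-D3(BJ)/def2-SVP to M06-2X/def2-TZVP//B3LYP-D3(BJ)/def2-SVP moves the barrier, counted from the reactant at its lowest located minimum, by 0.9 kcal/mol: the two values count as about the same. And for the third, in electronic energy in the gas phase, the change from B3LYP-D3(BJ)/def2-SVP to ωB97X-D/def2-TZVP//B3LYP-D3(BJ)/def2-SVP moves the barrier, counted from the reactant at its lowest located minimum, by 0.8 kcal/mol: the two values count as about the same.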